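What could anyone know of this step before a calculation? The forecaster could see the two structures, the bonds that change, the level and the medium; it could see no energy, no distance and no bond order. The step as drawn is `C/[N:8]=[C:7](/C)[C:9](N)=[C:2](N)N>>C[N:8]1[C:2](N)(N)[C:9](N)=[C:7]1C`.

Read the drawing from left to right. The open chain runs through N8, C7, C9 and C2, with one double bond between N8 and C7 and another between C9 and C2. C2 bears two amino groups and C9 bears one, while C7 and N8 each bear a methyl group. The ends of this chain are C2 and N8, and the right-hand drawing joins them, so a four-membered ring closes. C2-N8 forms. C9-C2 drops to a single bond, and so does C7-N8, while C9-C7 rises to a double bond. C2 then carries four single bonds: to its two amino groups, to N8 and to C9.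

What should a reader of these drawings conclude? The forecaster reasoned that the amino groups would be delocalized toward the imine nitrogen in the open chain. It expected closure to end that conjugation at C2. The forecaster concluded that the ring should lie well above the open chain. From so uphill a step one would expect a transition state that looks like the ring: a late one, with C2-N8 already short. The forecaster also argued that the amino groups should ease the closure somewhat. The forecaster thought the barrier would sit below that of a plain hydrocarbon diene closing to a cyclobutene. That help was still expected to leave the closure difficult.

Before any height means anything, one has to know how heights are counted: energies are given in electronic energy at B3LYP-D3(BJ)/def2-SVP in the gas phase, unless something else is named, and a barrier is counted from the minimum at the reactant end of the path. Is there one barrier to count, or several? The path has a single stage.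

How high is it, then? Three answers are at hand. One answer is a barrier of 49.2 kcal/mol in electronic energy above the minimum at the reactant end of the path at M06-2X/def2-TZVP//B3LYP-D3(BJ)/def2-SVP in the gas phase. A second answer is a barrier of 47.0 kcal/mol in electronic energy above the minimum at the reactant end of the path at ωB97M-V/def2-TZVP//B3LYP-D3(BJ)/def2-SVP in the gas phase. The third answer is a barrier of 44.7 kcal/mol in electronic energy above the minimum at the reactant end of the path at B3LYP-D3(BJ)/def2-SVP in the gas phase. The blind forecast of 38.0 kcal/mol for the barrier in electronic energy above the minimum at the reactant end of the path at B3LYP-D3(BJ)/def2-SVP in the gas phase lies 6.7 kcal/mol under the calculated value.

How do the two ends of the path compare? The calculation has a 20.4 kcal/mol reaction energy in electronic energy between the minima at the two ends of the path at B3LYP-D3(BJ)/def2-SVP in the gas phase.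

Next comes the new bond. How far apart do its two atoms stand at the top of the climb, and what is the distance to measure that against? The yardstick is C2-N8 at 1.53 Å at the product end of the path. Against it stands C2-N8 at 2.31 Å at the transition state. The forecast of 1.90 Å for C2-N8 is 0.41 Å shorter than the calculated value.

A distance alone leaves open how much bonding is present, and a sceptic wants a second measure. For that question, the bond orders are of Wiberg's kind, in the IAO basis and the charges are IAO charges. The new bond shows a bond order of 0.32 for C2-N8 at the transition state, and C2-N8 stands at 32% of its change in bond order. What of the three bonds of the chain? They stand with a bond order of 1.05 for C9-C2, a bond order of 1.57 for C9-C7 and a bond order of 1.23 for C7-N8.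

That leaves the position of the saddle point along the path. The blind forecast that the transition state would be late does not hold: the transition state is early.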